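Let us begin at the reactant end of the path, with the two molecules as drawn. On the left you have `c1csc([C:9]#[N+:7][O-:8])c1`. What is in it? A thiophene ring carries C9, C9 is triple-bonded to N7, and N7 is bonded to O8; N7 bears the plus sign and O8 the minus sign. Next to it you have `O=C/[CH:1]=[CH:6]/C(F)(F)F`. And here? C1 and C6 share a double bond, C1 carries an aldehyde group and C6 carries a trifluoromethyl group. Now look across the arrow at `O=C[C@@H:1]1[O:8][N:7]=[C:9](c2cccs2)[C@H:6]1C(F)(F)F`. What has appeared? A five-membered ring, which you can read round as C1, O8, N7, C9, C6. So two bonds form: C9-C6 and O8-C1. C6-C1 drops to a single bond, and C9-N7 is drawn double on this side, where it was triple on the other. The thiophene ring, the aldehyde group and the trifluoromethyl group come across as drawn.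

The step drawn here, read from left to right, is a 1,3-dipolar cycloaddition of a nitrile oxide to an alkene.

That leaves three things for you to follow along the path: where the transition state lies, how far the two new bonds have come there, and how high it stands. You need two conventions for that. Unless the sentence names something else, read every energy as electronic energy at B3LYP-D3(BJ)/def2-SVP in the gas phase and every barrier as measured from the complex of the two partners. Charges are IAO charges and bond orders are Wiberg bond orders in the IAO basis.

Where does the transition state lie? The transition state is reached at 35% of the stretch of the path in which the bonds change. And how far have the two forming bonds come at that spot? At the transition state the two forming bonds stand, on average, at 28% of their change in bond order; under 40% counts as early and over 60% as late, so it is early; the per cent of the stretch measures something else, the place on the way. The reacting atoms there form a ring of five atoms, in the s-cis shape: the non-reacting carbonyl group on C1 has its oxygen on the same side of its bond to C1 as the double bond C6-C1. How high is that transition state? The calculation gives a 13.0 kcal/mol barrier at B3LYP-D3(BJ)/def2-SVP in the gas phase, in electronic energy, above the complex of the two partners, with a 15.4 kcal/mol barrier at ωB97M-V/def2-TZVP//B3LYP-D3(BJ)/def2-SVP in the gas phase, in electronic energy, above the complex of the two partners beside it.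

Now walk on past it. What do C9-C6 and O8-C1 look like at your next stop? The point at 49% of the stretch of the path in which the bonds change has an electronic energy at B3LYP-D3(BJ)/def2-SVP in the gas phase of 10.7 kcal/mol above the complex of the two partners, with 1.99 Å for C9-C6 (bond order 0.53), 2.14 Å for O8-C1 (0.36). And what do you find for C9-C6 and O8-C1 at the stop beyond that one? The point at 97% of that stretch has an energy of -21.4 kcal/mol, with 1.57 Å for C9-C6 (bond order 0.93), 1.57 Å for O8-C1 (0.84).

The point at 97% of that stretch is not the path's end: its energy stands 12.1 kcal/mol above the minimum at the product end of the path. For the step as a whole, the calculation reports a -33.5 kcal/mol reaction energy at B3LYP-D3(BJ)/def2-SVP in the gas phase, in electronic energy, between the minima at the two ends of the path. This step's reaction energy is better taken from ωB97M-V/def2-TZVP, which on the same geometries gives -42.9 kcal/mol.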